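Look at the reaction as drawn: `c1ccc([N+:3](=[CH2:4])[O-:5])cc1.Brc1ccc([C:2]#[CH:6])cc1>>Brc1ccc([C:2]2=[CH:6][CH2:4][N:3](c3ccccc3)[O:5]2)cc1`. What sits on the reacting atoms? C4 is a bare methylene end, O5 carries no further group, C6 carries a hydrogen and C2 carries the bromophenyl ring. The new bonds are C4-C6 and O5-C2, and they close a ring of five atoms. What is changed? Only the group on N3: phenyl in this drawing, cyclopropyl in `[CH2:4]=[N+:3]([O-:5])C1CC1`. N3 forms no new bond, and it stands directly between C4 and O5.

What would you expect from the structures alone? The forecaster reasoned that the phenyl ring would spread the dipole over a larger system and weaken its interaction with the alkyne's lowest empty orbital. The forecaster argued that this conjugation would be partly lost as the new bonds form. The forecaster reasoned that the cyclopropyl group would carry no such loss. The forecaster concluded that the cyclopropyl member would have the lower barrier, and that the phenyl member would be held back by its conjugation. The forecaster also expected a clear but limited gap, with the group one atom removed from the bond-forming carbon.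

Energies are given in electronic energy at ωB97M-V/def2-TZVP//B3LYP-D3(BJ)/def2-SVP in the gas phase and a barrier is counted from the separated molecules, unless something else is named. The blind forecast that the cyclopropyl member would have the lower barrier does not hold: the barrier in electronic energy above the separated molecules at ωB97M-V/def2-TZVP//B3LYP-D3(BJ)/def2-SVP in the gas phase for the phenyl member, 8.9 kcal/mol, is lower than that for the cyclopropyl member, 12.8 kcal/mol. Going from one member to the other, the barrier in electronic energy above the separated molecules at ωB97M-V/def2-TZVP//B3LYP-D3(BJ)/def2-SVP in the gas phase of the cyclopropyl member lies 3.9 kcal/mol above that of the phenyl member. On the size of that gap, the blind forecast of 3.0 kcal/mol for the gap by which the cyclopropyl member would lie below the other, both barriers taken in electronic energy above the separated molecules at ωB97M-V/def2-TZVP//B3LYP-D3(BJ)/def2-SVP in the gas phase, came out 6.9 kcal/mol too large.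

Now open up the two transition states. Start with the new bond at the methylene end. C4-C6 at the transition state of the cyclopropyl member, 2.07 Å, is shorter than that bond at the transition state of the phenyl member, 2.17 Å. And O5-C2? There the calculation has O5-C2 measuring 2.30 Å at the transition state of the phenyl member, beside O5-C2 measuring 2.33 Å at the transition state of the cyclopropyl member.

Bond orders are Wiberg bond orders in the IAO basis, at B3LYP-D3(BJ)/def2-SVP. How far have the two new bonds come? The mean share of their change in bond order that the two forming bonds have made at the transition state of the phenyl member, 28%, and that at the transition state of the cyclopropyl member, 30%, are about the same. The transition state is early in both members. How evenly do they change? The synchronicity at the transition state of the phenyl member, 0.76, is larger than that at the transition state of the cyclopropyl member, 0.69, and at the transition state of the cyclopropyl member, C4-C6 is further along than O5-C2.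

Where does the step end? The reaction energy in electronic energy between the separate, relaxed molecules of the two sides at ωB97M-V/def2-TZVP//B3LYP-D3(BJ)/def2-SVP in the gas phase for the phenyl member, -54.3 kcal/mol, is lower than that for the cyclopropyl member, -52.5 kcal/mol. Take one more look at the barriers: the barrier in electronic energy above the separated molecules at B3LYP-D3(BJ)/def2-SVP in the gas phase for the cyclopropyl member, 6.8 kcal/mol, is higher than that for the phenyl member, 3.5 kcal/mol.

And the C4-C6 distance at the transition state, how does it go with the barrier?

In this pair the lower barrier in electronic energy above the separated molecules at ωB97M-V/def2-TZVP//B3LYP-D3(BJ)/def2-SVP in the gas phase goes with the longer C4-C6 distance at the transition state.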